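`C=CC[N:8]=[N+:5]=[N-:6].FC[C:1]#[CH:7]>>C=CC[n:8]1[n:5][n:6][cH:7][c:1]1CF`

`C=CC[N:8]=[N+:5]=[N-:6].FC(F)(F)OC[C:1]#[CH:7]>>C=CC[n:8]1[n:5][n:6][cH:7][c:1]1COC(F)(F)F`

As drawn, from left to right, either reaction is a 1,3-dipolar cycloaddition of an azide to an alkyne.

Both the fluoro member and the trifluoromethoxy member start from the same azide, allyl azide, a chain of three nitrogens in which N8 carries the allyl group, N5 is the central nitrogen with a formal positive charge, and N6 is the terminal nitrogen with a formal negative charge. The partner in each is a terminal alkyne, with a triple bond between C1 and C7; C7 carries a hydrogen and C1 a methylene carbon. In both reactions two new bonds form, N8-C1 and N6-C7, joining the two ends of the azide chain to the two ends of the triple bond. No bond breaks as drawn, and the double bond of the allyl group stays as it is. The one change lies on the methylene carbon: the fluoro member has a fluorine there, and the trifluoromethoxy member has the trifluoromethoxy group, attached through its oxygen. This group stands one atom away from C1, an atom that gains a bond. Each product is a triazole, a ring of five atoms with three nitrogens in a row and two carbons. In it N8 keeps the allyl group, C7 keeps the hydrogen and C1 keeps the methylene carbon with its group, so the two substituents stand on neighbouring ring atoms.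

Either member's barrier starts from the separated molecules; every barrier below is an electronic energy in the gas phase; each structure is the one optimised at B3LYP-D3(BJ)/def2-SVP, whatever the level of its energy; a gap is called only where it is larger than 1.0 kcal/mol. The barriers at B3LYP-D3(BJ)/def2-SVP are 11.1 kcal/mol for the fluoro member and 9.2 kcal/mol for the trifluoromethoxy member: the trifluoromethoxy member has the lower barrier, by 1.9 kcal/mol. The fluoro member's barrier stands at 17.2 kcal/mol and the trifluoromethoxy member's at 16.0 kcal/mol at ωB97M-V/def2-TZVP, a gap of 1.2 kcal/mol with the trifluoromethoxy member as the lower. Between B3LYP-D3(BJ)/def2-SVP and ωB97M-V/def2-TZVP the two barriers move by +6.1 kcal/mol (the fluoro member) and +6.8 kcal/mol (the trifluoromethoxy member); with its sign, as the trifluoromethoxy member's barrier less the fluoro member's, the gap reads -1.9 kcal/mol and then -1.2 kcal/mol: a move of 0.7 kcal/mol. Among 510 counted pairs that 385 reactions of the class form, a single barrier moves by a median of 6.0 kcal/mol, the gap of a pair by a median of 0.3 kcal/mol, signs left aside; eight of ten gaps stay within 0.7 kcal/mol; of the 267 pairs whose gap is called at B3LYP-D3(BJ)/def2-SVP, the order at ωB97M-V/def2-TZVP is the same in 231, the reverse in 1 and too close to call in 35; this pair is among those counted. For a further pair of this class, carry the gap over from B3LYP-D3(BJ)/def2-SVP to ωB97M-V/def2-TZVP unchanged and allow 0.7 kcal/mol, which covers eight cases of ten; the barriers themselves move at least twice as far: 6.0 kcal/mol in the median against 0.3 kcal/mol; how true either level is lies outside these numbers. With 0.7 kcal/mol, the move of this pair's gap lies within the allowance of 0.7 kcal/mol; the trifluoromethoxy member has the lower barrier at B3LYP-D3(BJ)/def2-SVP and at ωB97M-V/def2-TZVP alike: the order holds.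

How often such an estimate holds was counted on some computed cases of the class; for further cases it may hold less often.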